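Look at what sits on the reacting carbons in this reaction: `[H]/N=[CH:7]/[O:5]C.[H]/N=[CH:2]/N>>C[OH:5].[H]/N=[CH:7]/[C:2](N)=N\[H]`. Sorted by what happens to the bonds, this step stands with steps that start from two molecules, from a public data set, recomputed alike, in which likewise a carbon-carbon bond forms, a hydrogen-oxygen bond forms, a carbon-hydrogen bond breaks and a carbon-oxygen bond breaks. Of a structure only the changing bonds, and which of them have an atom in common, decide on membership; 10 non-hydrogen atoms is the largest member's size. Which molecule brings what, then? You have `[H]/N=[CH:7]/[O:5]C`, an imidate: its carbon C7 bears one hydrogen, a double bond to an imine nitrogen, and the oxygen O5, which carries a methyl group. Beside it you have `[H]/N=[CH:2]/N`, formamidine: its carbon C2 bears the hydrogen H2, a double bond to an imine nitrogen, and an amino group. Both partners are open chains with no formal charge on any atom. What has to happen at these atoms? C2-H2 breaks and O5-H2 forms, which hands H2 from carbon to oxygen. C7-O5 breaks and C7-C2 forms, which joins the two carbons. At the saddle point, C7, O5, H2 and C2 form a ring of four atoms. And what is new in the products? In methanol, `C[OH:5]`, O5 now bears the former H2 beside its methyl group. In `[H]/N=[CH:7]/[C:2](N)=N\[H]`, C7 now bears C2 in the place of O5, and C2 bears C7 in the place of H2. Geometries from B3LYP-D3(BJ)/def2-SVP; on them electronic energies in the gas phase, barriers from the separated molecules. 83.1 kcal/mol at B3LYP/def2-SVP, 77.8 kcal/mol at B3LYP-D3(BJ)/def2-SVP: this step's barrier moves by -5.3 kcal/mol between the two. That move has a median of -5.5 kcal/mol in its class (72 steps computed alike) and runs from -7.0 kcal/mol to -4.1 kcal/mol in eight of ten: this step lies inside that span. Add the class's median to a barrier at B3LYP/def2-SVP: in eight of ten or more of these steps the sum lay within 1.5 kcal/mol of the barrier at B3LYP-D3(BJ)/def2-SVP; on a next step of the class allow for as much. Taken as it is, this step's barrier at B3LYP/def2-SVP misses the one at B3LYP-D3(BJ)/def2-SVP by 5.3 kcal/mol; adding the median gives 77.6 kcal/mol and leaves 0.2 kcal/mol: within the allowance. This step is itself among the 72 steps counted.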